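`CC(C)(C)O[C:3]1=[C:2](C(F)(F)F)[O:6][C:1](=[O:10])[C:8]1=[O:5]`

Two bonds have to break here, O6-C1 and C1-C8, and the drawing marks none that forms: `CC(C)(C)O[C:3]1=[C:2](C(F)(F)F)[O:6][C:1](=[O:10])[C:8]1=[O:5]>>CC(C)(C)O[C:3]([C:2](C(F)(F)F)=[O:6])=[C:8]=[O:5].[C-:1]#[O+:10]`. As drawn, from left to right, this step is a loss of carbon monoxide from a furan-2,3-dione to an alpha-oxoketene.

Let us read the ring on the board. It has five atoms: C1, O6, C2, C3 and C8. C1 carries O10, C8 carries O5, C2 carries the trifluoromethyl group and C3 the tert-butoxy group. We cut O6-C1 and C1-C8, and C1 leaves the ring with O10 as carbon monoxide. The rest is an open chain, and we have to rewrite its bonds. O6-C2 rises to a double bond, C3-C2 drops to a single bond, and C8-C3 rises to a double bond, so C8 ends up as the ketene carbon bearing O5; in the departing carbon monoxide, C1-O10 rises to a triple bond.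

We find the saddle point and the minima on both sides by optimising at B3LYP-D3(BJ)/def2-SVP, and each other level here is a single point on those geometries. How high is the saddle point on the way to these two products? What does the whole step cost? And how far do those numbers differ from level to level?

The level is B3LYP-D3(BJ)/def2-SVP in the gas phase and the energies are given in electronic energy, unless something else is named; a barrier is counted from the reactant at its lowest located minimum. For this step the calculation gives a barrier of 29.9 kcal/mol in electronic energy above the reactant at its lowest located minimum at B3LYP-D3(BJ)/def2-SVP in the gas phase. The whole step comes with a 24.5 kcal/mol reaction energy in electronic energy between the separate, relaxed molecules of the two sides at B3LYP-D3(BJ)/def2-SVP in the gas phase.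

Now we keep those structures on the board and turn to M06-2X/def2-TZVP. Here the saddle point comes out with a barrier of 30.4 kcal/mol in electronic energy above the reactant at its lowest located minimum at M06-2X/def2-TZVP//B3LYP-D3(BJ)/def2-SVP in the gas phase. For the whole step we write down a 17.3 kcal/mol reaction energy in electronic energy between the separate, relaxed molecules of the two sides at M06-2X/def2-TZVP//B3LYP-D3(BJ)/def2-SVP in the gas phase. Now the shift for the saddle point: going from B3LYP-D3(BJ)/def2-SVP to M06-2X/def2-TZVP//B3LYP-D3(BJ)/def2-SVP, in electronic energy in the gas phase, moves the barrier, counted from the reactant at its lowest located minimum, by 0.5 kcal/mol, which counts as about the same.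

Our remaining single points use PBE0-D3(BJ)/def2-TZVP. The saddle point now carries a barrier of 34.5 kcal/mol in electronic energy above the reactant at its lowest located minimum at PBE0-D3(BJ)/def2-TZVP//B3LYP-D3(BJ)/def2-SVP in the gas phase. Beside it on the board we note a 27.5 kcal/mol reaction energy in electronic energy between the separate, relaxed molecules of the two sides at PBE0-D3(BJ)/def2-TZVP//B3LYP-D3(BJ)/def2-SVP in the gas phase. And the shift for the saddle point once more: going from B3LYP-D3(BJ)/def2-SVP to PBE0-D3(BJ)/def2-TZVP//B3LYP-D3(BJ)/def2-SVP, in electronic energy in the gas phase, raises the barrier, counted from the reactant at its lowest located minimum, by 4.6 kcal/mol.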